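What sits on the reacting atoms? The reaction as drawn is `o1[n+]([O-])c(c(C[N:7]2CCC(CC2)C)n1)-c1ccc(cc1)F.[CH2:6](C=C)[Br:2]>>C=C[CH2:6][N@+:7]1(Cc2no[n+]([O-])c2-c2ccc(F)cc2)CC[C@@H](C)CC1.[Br-:2]`. N7 is a ring nitrogen, and its third substituent is a methylene group joined to a heterocycle. That heterocycle is a five-membered ring bearing a fluorophenyl group and an oxide oxygen on a ring nitrogen. The saturated ring around N7 carries a methyl group. C6 is a methylene carbon bonded to Br2 and to a vinyl group. What must change? N7-C6 forms and C6-Br2 breaks.

The drawing shows a substitution of halide by a tertiary amine.

What should the structures lead one to expect before any number? The forecaster reasoned that two neutral molecules would have to become a charged ammonium and a bromide ion with no outside help. The forecaster expected that demand to raise the barrier. It reasoned that bromide would be a good leaving group and that the vinyl group would stabilise the arrangement at C6. The forecaster thought the large substrate could help with the developing charges. Against this, the forecaster argued that the electron-withdrawing heterocycle would make the lone pair of N7 a weaker nucleophile. The forecaster judged the barrier from these opposing effects. The forecaster reasoned that the need for charge would stretch the carbon-bromine bond well past its normal length. The forecaster expected N7-C6 to remain considerably longer than in the finished ammonium.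

What has to be known next is the breaking bond in the reactant. The computation shows C6-Br2 measuring 1.96 Å in the path's first minimum. And at the transition state? The computed structure shows N7-C6 at 1.99 Å and C6-Br2 at 2.59 Å in the transition structure. For the new bond, the product has an N7-C6 separation of 1.52 Å at the product end. The blind guess of 2.12 Å for N7-C6 at the saddle proved 0.13 Å too long. On the bond to bromine, the guess of 2.48 Å for C6-Br2 lay 0.11 Å too short. How straight is the line of attack? The saddle point has an angle N7-C6-Br2 of 161° at the saddle point.

The charges and the Wiberg bond orders stem from GFN2-xTB. How much bonding do those distances amount to? The calculation gives N7-C6 with a bond order of 0.36 at the saddle point and C6-Br2 with a bond order of 0.43. Which partner supplies the electrons? The substrate has given up charge at the saddle point, and the allyl bromide has taken up charge at the transition state.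

How high is the step, then? Both geometries and energies rest on a neural network potential, OrbMol v2. Values are gas-phase electronic energy, counted from the isolated molecules, unless said otherwise. For this step there is a barrier that comes to 22.3 kcal/mol. The blind guess of 13.0 kcal/mol for the barrier lay 9.3 kcal/mol too low. The path was traced from one initial conformer. The potential approximates ωB97M-V with def2-TZVPD.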